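On seeing the structures, the forecaster thought of an acyl migration within one molecule. In `C[C:1](=O)[N:9](N)[C:8](O)=[O:5]` the acetyl carbon C1 sits on the nitrogen N9, which also carries an amino group and the carbon C8 of the neighbouring acid group. In `C[C:1](=O)[O:5]/[C:8](O)=[N:9]/N` that acetyl carbon sits on O5. So C1-O5 forms and N9-C1 breaks, while N9-C8 rises to a double bond and C8-O5 drops to a single bond. The four atoms C1, N9, C8 and O5 close a ring of four at the transition state.

What would somebody without a computer make of this? The forecaster reasoned that a shift through four centres should be costly. It thought that the carbonyl oxygen would be a weak nucleophile, and that it would have to approach the acetyl carbon at an unfavourable angle. The forecaster argued that the bond to be broken would be amide-like and stabilised by conjugation. It reasoned that two acyl groups on the nitrogen should make it a somewhat better leaving group, and that this would take only a small amount off the barrier. The forecaster judged that the product should lie above the reactant, since an iminol was thought to be poorer than its amide form. From an uphill step it inferred that the transition state would be late, that the new carbon-oxygen bond should already be fairly short, and that the carbon-nitrogen bond should be substantially stretched.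

What has to be known before any of this can be weighed? The geometry of the saddle point comes before everything else. The calculation gives lengths of 1.82 Å for C1-O5 and 1.95 Å for N9-C1 at the transition state. For scale, the same calculation has N9-C1 at 1.41 Å at the reactant end of the path and C1-O5 at 1.40 Å at the product end of the path. Is this really one saddle point on one continuous path? The vibrational analysis finds a single imaginary frequency of 336i cm-1, and along the path the bonds change in one stage.

Distances alone do not tell how much bonding is present. A convention is needed here: by bond order is meant the Wiberg bond order in the IAO basis, by charge the IAO charge, at B3LYP-D3(BJ)/def2-SVP. At this level the ring shows a C1-O5 bond order of 0.42 at the transition state and an N9-C1 bond order of 0.38. The other two ring bonds show an N9-C8 bond order of 1.41 and a C8-O5 bond order of 1.31. How far along is the exchange as a whole? By this measure the two forming and breaking bonds have made 55% of their change in bond order on average. Where does the charge go? The nitrogen starts as N9 with a charge of -0.14 e at the reactant end of the path and becomes N9 with a charge of -0.33 e at the transition state.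

Now the energies, and with them one more convention: unless something else is named, an energy here is an electronic energy at M06-2X/def2-TZVP on geometries from B3LYP-D3(BJ)/def2-SVP in the gas phase, and a barrier is counted from the minimum at the reactant end of the path. How high is the pass, and does the answer depend on the functional? As these levels of theory have it, the same saddle point gives a barrier of 46.2 kcal/mol at B3LYP-D3(BJ)/def2-SVP, 44.5 kcal/mol at ωB97M-V/def2-TZVP and 46.4 kcal/mol at M06-2X/def2-TZVP. What of the far side? The calculation gives a reaction energy of 25.1 kcal/mol in electronic energy between the minima at the two ends of the path at M06-2X/def2-TZVP//B3LYP-D3(BJ)/def2-SVP in the gas phase.

That leaves the guesses, one at a time. On the height: the blind forecast of 40.0 kcal/mol for the barrier at M06-2X/def2-TZVP came out 6.4 kcal/mol too low. On the forming bond: the blind forecast of 1.75 Å for C1-O5 at the transition state came out 0.07 Å too short, which counts as a hit. On the breaking bond: the forecast of 1.85 Å for N9-C1 came out 0.10 Å too short, which counts as a hit. On the place of the saddle point along the path: the blind forecast that the transition state would be late does not hold: the saddle point is central.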